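Look at what sits on and around the reacting atoms in this step: `C[S@+:2]([CH2:9][CH:1]=[CH2:4])[CH-:3]c1ccc([N+](=O)[O-])cc1>>C[S:2][C@H:3](c1ccc([N+](=O)[O-])cc1)[CH2:4][CH:1]=[CH2:9]`. The step drawn here, read from left to right, is a [2,3]-sigmatropic rearrangement of an allylic sulfonium or ammonium ylide. What does the reactant hold? S2 carries a formal positive charge and three carbon groups: a methyl group, an allyl group bound through its methylene carbon C9, and C3. C3 is the atom right next to S2, and it carries the formal negative charge, one hydrogen and a phenyl ring with a nitro group para to C3. Within the allyl group, C9 is joined by a single bond to C1, and C1 by a double bond to the terminal methylene carbon C4. S2 is drawn as a stereocentre. Which bonds change? C4-C3 forms, and C9-S2 breaks. C1-C9 rises to a double bond, and C4-C1 drops to a single bond. What is new in the product? You now have C3 as the stereocentre, with no formal charge, bearing S2, C4, the substituted phenyl ring and one hydrogen. S2 has no formal charge either and is bonded to the methyl group and C3. C4 is a methylene carbon between C3 and C1, and C9 is the terminal methylene carbon. The class here is one where one molecule passes through the saddle point; the barriers stand above the reactant at its lowest located minimum, and B3LYP-D3(BJ)/def2-SVP, gas phase, supplied energies, geometries and harmonic frequencies. Vibrations keep half a quantum each even at absolute zero: the zero-point energy; its change on the way to the saddle point goes into the barrier. This step's barrier is 1.2 kcal/mol in electronic energy and 0.6 kcal/mol with zero-point energy: a correction of -0.6 kcal/mol. The median of the corrections over 67 counted steps of this class is -0.9 kcal/mol; between -1.5 kcal/mol and -0.6 kcal/mol lie four of five; the step told here lies at the upper end of that range. An estimate for a further step of the class: its electronic barrier with 0.9 kcal/mol taken off, give or take 0.6 kcal/mol; at least four counted steps in five bear that out. Here: 1.2 kcal/mol less 0.9 kcal/mol leaves 0.3 kcal/mol, against 0.6 kcal/mol computed: 0.3 kcal/mol apart, inside the margin.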